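A: On seeing `C/[C-]=C(\N)[N@H+](N)CC`, the forecaster thought first of an alkyl group handed over within one molecule. The forecaster reasoned that the positive and negative formal charges would cancel in the product. It reasoned that a strong carbon-carbon bond would replace a weaker bond to a cationic nitrogen.

B: What do the drawings themselves show?

A: In the labelled reaction `C/[C-:1]=C(\N)[N@H+:3](N)[CH2:5]C>>C/[C:1](=C(\N)[NH:3]N)[CH2:5]C` the ethyl group's methylene carbon C5 sits on N3, which bears the positive formal charge. C1 bears the negative one. In the product `CC/C(C)=C(/N)NN` both formal charges are gone.

B: Two bonds change, then. C5-C1 forms. C5-N3 breaks.

A: Yes, and the reacting atoms form a ring of four atoms at the transition state.

B: How did the forecaster get from there to the look of the transition state?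

A: The forecaster judged that the step should release much energy. It reasoned that the transition state should therefore be early, close to the reactant in shape.

B: And the two lengths?

A: The forecaster thought the protonated nitrogen would be a good leaving group. It expected the bond to nitrogen to be stretched only a little beyond normal, and it expected the new carbon-carbon contact to be long still.

B: A small ring should cost something. How did it weigh that for the barrier?

A: The forecaster argued that the small ring and the bending of the carbanion lobe toward the methylene would cost energy. It expected the attraction between the anionic carbon and the cationic nitrogen to pay back a good part of that price. The forecaster concluded that the barrier should be of middling height.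

B: Now the geometry from the calculation.

A: The saddle point shows 2.44 Å for C5-C1 and 2.07 Å for C5-N3 at the transition state.

B: How far has each bond changed there? Say what the measure is.

A: Here by bond order is meant the Wiberg bond order in the IAO basis, by charge the IAO charge, at B3LYP-D3(BJ)/def2-SVP on the data set's geometries. The calculation gives C5-C1 with a bond order of 0.40 at the transition state and C5-N3 with a bond order of 0.41. In shares of the change: C5-C1 has made 38% of its change in bond order, and C5-N3 has made 56% of its change in bond order.

B: And the two as a pair?

A: On average the two forming and breaking bonds stand at 47% of their change in bond order. The calculation also gives a synchronicity of 0.81 at the transition state.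

B: Before any energy, the convention please.

A: For the energies, what follows is electronic energy at B3LYP-D3/TZVP in the gas phase wherever nothing else is named, with each barrier counted from the reactant as the data set optimised it on its own. Bond orders and charges are ours, at B3LYP-D3(BJ)/def2-SVP on the geometries of the RGD1 data set; the energies are that set's own, at B3LYP-D3/TZVP; the set assigned the saddle point to this reaction with a trained classifier, and it reports no path followed from it at a DFT level.

B: How high is the climb?

A: The calculation gives a barrier of 40.3 kcal/mol in electronic energy at B3LYP-D3/TZVP in the gas phase (above the reactant as the data set optimised it on its own).

B: And the balance between the two sides?

A: It gives a -65.4 kcal/mol reaction energy in electronic energy at B3LYP-D3/TZVP in the gas phase (between the molecules of the two sides, each as the data set optimised it on its own). For the way back the calculation gives a reverse barrier in electronic energy at B3LYP-D3/TZVP in the gas phase (above the product as the data set optimised it on its own) that comes to 105.7 kcal/mol.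

B: Then item by item. The forming bond?

A: On C5-C1: the blind forecast of 2.30 Å for C5-C1 at the transition state came out 0.14 Å too short, which counts as a hit.

B: The breaking bond?

A: On C5-N3: the forecast of 1.92 Å for C5-N3 came out 0.15 Å too short, which counts as a hit.

B: The position of the saddle point?

A: On that, the blind forecast that the transition state would be early does not hold: the saddle point is central.

B: And the barrier?

A: On its height, the blind forecast of 22.0 kcal/mol for the barrier in electronic energy at B3LYP-D3/TZVP in the gas phase (above the reactant as the data set optimised it on its own) came out 18.3 kcal/mol too low.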